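What happens to the bonds in `C[C@@:1]1(c2cccc([N+](=O)[O-])c2)[CH2:6][C:4](=O)[O:2]1>>C[C:1](c1cccc([N+](=O)[O-])c1)=[CH2:6].O=[C:4]=[O:2]`, and what barrier does this step carry?

The step drawn here, read from left to right, is a loss of carbon dioxide from a beta-lactone ([2+2] cycloreversion to an alkene).

Two bonds have to break, C6-C4 and C1-O2. No bond has to be made between atoms that stand apart in the reactant. Two bonds that stay in place gain order instead: C6-C1 rises to a double bond, and O2-C4 rises to a double bond.

All four of these bonds lie in one ring. The reactant `C[C@@:1]1(c2cccc([N+](=O)[O-])c2)[CH2:6][C:4](=O)[O:2]1` is a neutral molecule built on a four-membered ring of C1, C6, C4 and O2. Going round it, C1 is joined to C6, C6 to C4, C4 to O2, and O2 back to C1. The ring is a cyclic ester. C4 is its carbonyl carbon, with a doubly bonded oxygen outside the ring, and O2 is its ester oxygen. C6 is a methylene carbon that carries two hydrogens and stands between C1 and C4. C1 is the substituted ring carbon. Besides C6 and O2, it bears a methyl group and a benzene ring, and that benzene ring has a nitro group at the meta position relative to C1. With four different groups, C1 is a stereocentre, and the drawing fixes its configuration. The methyl group, the benzene ring and the nitro group keep all their bonds through the step, and the two hydrogens stay on C6.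

One molecule gives two. In the alkene `[CH2:6]=[C:1](C)c1cccc([N+](=O)[O-])c1`, the new double bond joins C6, now a terminal methylene end, to C1, now an alkene carbon bearing the methyl group and the nitrophenyl ring. In `O=[C:4]=[O:2]`, C4 has two double bonds, one to O2 and one to the former carbonyl oxygen.

B3LYP-D3(BJ)/def2-SVP, gas phase, for energies, geometries and harmonic frequencies alike; in this class one molecule passes through the saddle point, and both barriers count from the reactant at its lowest located minimum. Vibrations keep half a quantum each even at absolute zero: the zero-point energy; its change on the way to the saddle point goes into the barrier. A correction of -2.2 kcal/mol leads from 32.4 kcal/mol in electronic energy to 30.2 kcal/mol with zero-point energy. Four in five of 170 counted reactions of the class show a correction from -2.8 kcal/mol to -2.0 kcal/mol, median -2.4 kcal/mol. For a further reaction of the class: its electronic barrier less 2.4 kcal/mol, margin 0.4 kcal/mol: enough in at least four of five counted reactions. For this reaction the median correction gives 30.0 kcal/mol, the computed barrier 30.2 kcal/mol: a gap of 0.2 kcal/mol, inside the margin.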